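Bonds to make, read off `C/[CH:2]=[N+:8](/C)[O-:4].CCC[C:1](C)=[CH2:5]>>CCC[C@@:1]1(C)[C@H:2](C)[N:8](C)[O:4][CH2:5]1`: C2-C1 forms and O4-C5 forms, two new sigma bonds. C1-C5 drops to a single bond, and C2-N8 drops to a single bond. Now what sits where. C2 carries a methyl group and one hydrogen, and N8 carries a methyl group and the positive formal charge. O4 has the negative formal charge. On the alkene, C1 carries a methyl group and a propyl chain, while C5 is the methylene end. The product has neither formal charge, and C1, C2, N8, O4 and C5 make up its five-membered ring.

The step drawn here, read from left to right, is a 1,3-dipolar cycloaddition of a nitrone to an alkene.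

The saddle point here is the exo one, and at it the reacting atoms form a ring of five atoms. Note for later: it and the minima on both sides were optimised at B3LYP-D3(BJ)/def2-SVP in the gas phase, and every other level is a single point on those geometries.

Open questions. How high is the barrier? How far does that number differ from level to level? What does the reaction energy come to at each of them?

Convention for these notes: energies are given in electronic energy at B3LYP-D3(BJ)/def2-SVP in the gas phase and a barrier is counted from the separated molecules, unless something else is named.

Shifts go before absolute values. From B3LYP-D3(BJ)/def2-SVP to B3LYP/6-31G(d)//B3LYP-D3(BJ)/def2-SVP the barrier, counted from the separated molecules, rises by 9.4 kcal/mol; both barriers are in electronic energy in the gas phase. On the second single point, from B3LYP-D3(BJ)/def2-SVP to B3LYP-D3(BJ)/6-31G(d)//B3LYP-D3(BJ)/def2-SVP the barrier, counted from the separated molecules, moves by 0.1 kcal/mol: the two values count as about the same; both barriers are in electronic energy in the gas phase. The third single point brings in another name: from B3LYP-D3(BJ)/def2-SVP to M06-2X/6-31G(d)//B3LYP-D3(BJ)/def2-SVP the barrier, counted from the separated molecules, rises by 1.5 kcal/mol; both barriers are in electronic energy in the gas phase. For the fourth, from B3LYP-D3(BJ)/def2-SVP to ωB97M-V/def2-TZVP//B3LYP-D3(BJ)/def2-SVP the barrier, counted from the separated molecules, rises by 5.9 kcal/mol; both barriers are in electronic energy in the gas phase.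

Now the heights themselves, with the geometry's own level in front and the single points in the same order as the shifts. On the geometries optimised at B3LYP-D3(BJ)/def2-SVP, the saddle point's and those of the minima on both sides, the barrier in electronic energy above the separated molecules in the gas phase comes to 16.2 kcal/mol at B3LYP-D3(BJ)/def2-SVP, 25.6 kcal/mol at B3LYP/6-31G(d), 16.1 kcal/mol at B3LYP-D3(BJ)/6-31G(d), 17.7 kcal/mol at M06-2X/6-31G(d) and 22.1 kcal/mol at ωB97M-V/def2-TZVP.

That leaves the energy of the whole step, from the nitrone and the alkene to the ring.

The starting entry is a reaction energy that comes to -24.6 kcal/mol between the separate, relaxed molecules of the two sides, in electronic energy at B3LYP-D3(BJ)/def2-SVP in the gas phase. The single points, in the same order again, open with a reaction energy that comes to -17.6 kcal/mol between the separate, relaxed molecules of the two sides, in electronic energy at B3LYP/6-31G(d)//B3LYP-D3(BJ)/def2-SVP in the gas phase. The second entry is a reaction energy that comes to -25.7 kcal/mol between the separate, relaxed molecules of the two sides, in electronic energy at B3LYP-D3(BJ)/6-31G(d)//B3LYP-D3(BJ)/def2-SVP in the gas phase. Then comes a reaction energy that comes to -34.5 kcal/mol between the separate, relaxed molecules of the two sides, in electronic energy at M06-2X/6-31G(d)//B3LYP-D3(BJ)/def2-SVP in the gas phase. The list closes with a reaction energy that comes to -28.3 kcal/mol between the separate, relaxed molecules of the two sides, in electronic energy at ωB97M-V/def2-TZVP//B3LYP-D3(BJ)/def2-SVP in the gas phase.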